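`CC(=O)[C:5]#[N+:4][O-:9].COC[C:6]#[N:1]`

The ring in which the bonds change holds five atoms, C5, N4 and O9 of one molecule and C6 and N1 of the other, and the whole reaction is drawn as `CC(=O)[C:5]#[N+:4][O-:9].COC[C:6]#[N:1]>>COC[c:6]1[o:9][n:4][c:5](C(C)=O)[n:1]1`. The first molecule has a straight run of three atoms, C5, N4 and O9, with a triple bond between C5 and N4, a formal positive charge on N4 and a formal negative charge on O9. An acetyl group sits on C5, with its carbonyl carbon joined straight to that atom. The second molecule is methoxyacetonitrile: its cyano group is C6 triple-bonded to N1, and C6 carries a methylene group that leads on to the methoxy oxygen. Two bonds form: C5-N1 closes between the end carbon of the first molecule and the cyano nitrogen, and O9-C6 closes between its end oxygen and the cyano carbon. In the same step, C5-N4 drops to a double bond and N1-C6 drops to a double bond. The product holds a new ring of five atoms: one oxygen, two nitrogens and two carbons. In it, C5 bears N1 as its new neighbour, C6 bears O9, and the formal charges on N4 and O9 are gone.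

As drawn, this reaction is a 1,3-dipolar cycloaddition of a nitrile oxide to a nitrile; a card (the numbers of one class's reactions, counted together) of that class is counted over 33 such reactions that we have computed ourselves; these reactions all pair a nitrile oxide with a nitrile whose cyano group stands on a saturated carbon or an aromatic ring, a cyanoformate ester, a carbamoyl cyanide, a sulfonyl cyanide, or an N,N-disubstituted cyanamide; each holds 8 to 11 non-hydrogen atoms in all. The level is ωB97M-V/def2-TZVP//B3LYP-D3(BJ)/def2-SVP in the gas phase, the energies are electronic, and a barrier counts from the separated molecules. On the card the middle eight tenths of the barriers run from 8.6 kcal/mol to 14.1 kcal/mol, around a median of 10.7 kcal/mol. Tried on its own members, each left out in turn, the median of the others misses the calculated barrier by 1.8 kcal/mol on the mean; 61% of these estimates lie within two kcal/mol. Without this reaction in the count the card's median, its estimate, is 10.8 kcal/mol. 10.7 kcal/mol is the barrier from this reaction's own calculation. Against the card's middle eight tenths this barrier lies inside the span. The estimate stands 0.1 kcal/mol too high, which is smaller than the 1.8 kcal/mol that the card errs by on the mean. At the saddle point, C5-N1 spans 1.97 Å to 2.09 Å over the card's middle eight tenths, is estimated at 2.03 Å and calculated at 2.00 Å; O9-C6 spans 2.19 Å to 2.51 Å over the card's middle eight tenths, is estimated at 2.29 Å and calculated at 2.27 Å.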